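Two bonds have to be made in `CC[C:1]#[N+:2][CH2-:3].CC[C:9]#[CH:6]>>CC[C:1]1=[N:2][CH2:3][CH:6]=[C:9]1CC`: C1-C9 and C3-C6. Neither partner loses an atom, and no bond is drawn as breaking. The step drawn here, read from left to right, is a 1,3-dipolar cycloaddition of a nitrile ylide to an alkyne.

Read the two partners atom by atom. In `CC[C:1]#[N+:2][CH2-:3]`, an ethyl group stands on C1, and C1 is joined to N2 by a triple bond. N2 carries the formal positive charge, and C3, a methylene end bonded to N2, carries the formal negative charge. In `CC[C:9]#[CH:6]`, an ethyl group stands on C9, C9 is joined to C6 by a triple bond, and C6 carries the terminal hydrogen.

On the right, `CC[C:1]1=[N:2][CH2:3][CH:6]=[C:9]1CC` has neither formal charge left. C1 is doubly bonded to N2, C3 is singly bonded to both N2 and C6, and C9-C6 is drawn as a double bond. The ring runs through C1, N2, C3, C6 and C9 and closes back on C1. The drawn product has a five-membered ring, and each ethyl group stays on its own carbon.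

The drawing ends there, and the path itself takes a calculation. Throughout, energies are given in electronic energy at B3LYP-D3(BJ)/def2-SVP in the gas phase and a barrier is counted from the complex of the two partners, unless something else is named. Bond orders are Wiberg bond orders in the IAO basis and charges are IAO charges.

Take C1 and C9, and with them C3 and C6: how far apart do these atoms stand at a point on the climb? In the calculation, the point at 25% of the stretch of the path in which the bonds change has an electronic energy at B3LYP-D3(BJ)/def2-SVP in the gas phase of 11.7 kcal/mol above the complex of the two partners, with 2.49 Å for C1-C9 (bond order 0.16), 2.57 Å for C3-C6 (0.16).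

Where does the transition state lie? On the computed path, the transition state is reached at 29% of the stretch of the path in which the bonds change.

How far have the two forming bonds come at that transition state? Early or late is judged here by the bond orders: on average the two forming bonds have come 19% of their way at the transition state (early under 40%, late over 60%), which makes it early; the place on the way, in per cent of the stretch, is a second measure. Along the path the bonds change in one stage.

How high is the barrier that C1, C3, C6 and C9 have to pass? The calculation gives a barrier of 11.9 kcal/mol at B3LYP-D3(BJ)/def2-SVP in the gas phase, in electronic energy, above the complex of the two partners. Right beside it stands a barrier of 13.1 kcal/mol at ωB97M-V/def2-TZVP//B3LYP-D3(BJ)/def2-SVP in the gas phase, in electronic energy, above the complex of the two partners.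

How long are the new bonds C1-C9 and C3-C6 toward the close of the stretch? Along the computed path, the point at 97% of the stretch of the path in which the bonds change has an electronic energy at B3LYP-D3(BJ)/def2-SVP in the gas phase of 64.9 kcal/mol below the complex of the two partners, with 1.70 Å for C1-C9 (bond order 0.95), 1.56 Å for C3-C6 (1.00).

At 97% of that stretch the path is not yet at its end: the energy there lies 22.6 kcal/mol above the minimum at the product end of the path. The step as a whole has a -87.5 kcal/mol reaction energy at B3LYP-D3(BJ)/def2-SVP in the gas phase, in electronic energy, between the minima at the two ends of the path.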